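What sits on the reacting atoms? The step is `N[C:6](=O)[CH2:4][C:1](O)=[O:5]>>N[C:6](=O)[O:5][C:1](O)=[CH2:4]`. C6 carries an amino group and a carbonyl oxygen, C1 carries a hydroxyl group and O5 as its carbonyl oxygen, and the methylene carbon C4 stands between C6 and C1. Read across the arrow, C6-O5 forms and C4-C6 breaks, while C4-C1 rises to a double bond and C1-O5 drops to a single bond. The carbon with the amino group has passed from C4 to O5, and the hydroxyl group stays on C1. At the saddle point the reacting atoms form a ring of four atoms.

Ahead of any number, a sceptic needs to know where the structures come from. The saddle point and the minima on both sides were optimised at B3LYP-D3(BJ)/def2-SVP in gas phase, and every other level is a single point on those geometries. Three questions stay open. How high is the barrier at each level? How far does each level stand from the geometry's own? And what part of the barrier belongs to the dispersion term?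

What follows is electronic energy at B3LYP-D3(BJ)/def2-SVP in the gas phase wherever nothing else is named, with each barrier counted from the minimum at the reactant end of the path. Start at the geometry's own level, where the calculation finds a barrier of 71.6 kcal/mol in electronic energy above the minimum at the reactant end of the path at B3LYP-D3(BJ)/def2-SVP in the gas phase. With the dispersion term removed from the energy, the result is a barrier of 71.9 kcal/mol in electronic energy above the minimum at the reactant end of the path at B3LYP/def2-SVP//B3LYP-D3(BJ)/def2-SVP in the gas phase. A sceptic asks for each single point in turn, and the next comes to a barrier of 73.0 kcal/mol in electronic energy above the minimum at the reactant end of the path at M06-2X/def2-TZVP//B3LYP-D3(BJ)/def2-SVP in the gas phase. The last of them gives a barrier of 72.3 kcal/mol in electronic energy above the minimum at the reactant end of the path at ωB97M-V/def2-TZVP//B3LYP-D3(BJ)/def2-SVP in the gas phase.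

What has to be known at the far end of the path is where the product minimum lies. The geometry's own level returns a reaction energy of 27.7 kcal/mol in electronic energy between the minima at the two ends of the path at B3LYP-D3(BJ)/def2-SVP in the gas phase. With the dispersion term removed, the step has a reaction energy of 27.0 kcal/mol in electronic energy between the minima at the two ends of the path at B3LYP/def2-SVP//B3LYP-D3(BJ)/def2-SVP in the gas phase. The next level in the order gives a reaction energy of 25.4 kcal/mol in electronic energy between the minima at the two ends of the path at M06-2X/def2-TZVP//B3LYP-D3(BJ)/def2-SVP in the gas phase. The remaining level gives a reaction energy of 28.1 kcal/mol in electronic energy between the minima at the two ends of the path at ωB97M-V/def2-TZVP//B3LYP-D3(BJ)/def2-SVP in the gas phase.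

Now back to the barrier, and to the differences themselves. What does the dispersion term contribute? At B3LYP-D3(BJ)/def2-SVP, in electronic energy, the D3(BJ) dispersion term moves the barrier, counted from the minimum at the reactant end of the path, by 0.4 kcal/mol, which counts as about the same. How far does each of the other two levels stand from the geometry's own? For the next level in the order, set against B3LYP-D3(BJ)/def2-SVP, M06-2X/def2-TZVP//B3LYP-D3(BJ)/def2-SVP raises the barrier, counted from the minimum at the reactant end of the path, by 1.5 kcal/mol, both in electronic energy in the gas phase. And for the remaining one, set against B3LYP-D3(BJ)/def2-SVP, ωB97M-V/def2-TZVP//B3LYP-D3(BJ)/def2-SVP moves the barrier, counted from the minimum at the reactant end of the path, by 0.8 kcal/mol, which counts as about the same, both in electronic energy in the gas phase.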